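`Clc1ccc([C:9]#[N+:1][S-:2])cc1.C[C:4](C)=[CH2:6]`

Look at the two alkenes as drawn, and you will see at once what we are comparing. Both meet the same partner, `[S-:2][N+:1]#[C:9]c1ccc(Cl)cc1`, whose carbon C9 bears a chlorophenyl ring and whose chain runs on through N1 to S2. In both alkenes C6 is a bare methylene end, joined by the double bond to C4, and C4 carries one methyl group. What differs is the second group on C4: another methyl group in `[CH2:6]=[C:4](C)C`, a formyl group in `[CH2:6]=[C:4](C)C=O`. Where does that group sit? Right on a reacting atom. C9-C6 forms, S2-C4 forms, and the changed group stands on C4. The product of the methyl member, `CC1(C)CC(c2ccc(Cl)cc2)=NS1`, has a five-membered ring.

What would you expect from the structures alone? The forecaster reasoned that the nitrile sulfide would act as a nucleophilic dipole. It reasoned that a conjugated formyl group would bring the alkene's empty orbital down. The forecaster thought the methyl group would raise that orbital instead. The forecaster expected the formyl member to have the lower barrier and put a size on the gap.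

Before any energy, you need the ground rules: the level is ωB97M-V/def2-TZVP//B3LYP-D3(BJ)/def2-SVP in the gas phase and the energies are given in electronic energy, unless something else is named; a barrier is counted from the separated molecules. On the direction of the effect: the blind forecast that the formyl member would have the lower barrier holds: the barrier in electronic energy above the separated molecules at ωB97M-V/def2-TZVP//B3LYP-D3(BJ)/def2-SVP in the gas phase for the formyl member, 8.2 kcal/mol, is lower than that for the methyl member, 11.0 kcal/mol. And as for its size, The blind forecast of 4.0 kcal/mol for the gap by which the formyl member would lie below the other, both barriers taken in electronic energy above the separated molecules at ωB97M-V/def2-TZVP//B3LYP-D3(BJ)/def2-SVP in the gas phase, came out 1.2 kcal/mol too large, which counts as a hit. Read from one member to the other, the barrier in electronic energy above the separated molecules at ωB97M-V/def2-TZVP//B3LYP-D3(BJ)/def2-SVP in the gas phase of the formyl member lies 2.8 kcal/mol below that of the methyl member.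

Now go to the transition states. For what comes next, the charges are IAO charges and the bond orders are of Wiberg's kind, in the IAO basis, at B3LYP-D3(BJ)/def2-SVP. The transition state is early in both members. Which bond do you ask about? S2-C4 is the one that ends on the changed atom. In the calculation, S2-C4 stands at 22% of its change in bond order at the transition state of the methyl member, while S2-C4 stands at 17% of its change in bond order at the transition state of the formyl member. Then C9-C6 at the methylene end: what of it? The two members are about the same in the share of its change in bond order that C9-C6 has made and the charge on C9, all at the transition state. Where does the step end? It ends in the ring, and the reaction energy in electronic energy between the separate, relaxed molecules of the two sides at ωB97M-V/def2-TZVP//B3LYP-D3(BJ)/def2-SVP in the gas phase for the methyl member, -51.9 kcal/mol, is lower than that for the formyl member, -49.7 kcal/mol.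

Now look at the charges, starting at the sulfur. On S2, the charge on S2 at the transition state of the methyl member, -0.01 e, is more negative than that at the transition state of the formyl member, 0.05 e. On C4, the atom that carries the changed group, the charge on C4 at the transition state of the methyl member, 0.07 e, is more positive than that at the transition state of the formyl member, -0.02 e. At C6, the charge on C6 at the transition state of the formyl member, -0.29 e, is more positive than that at the transition state of the methyl member, -0.33 e. And does the charge on C6 at the transition state go along with the barrier?

In this pair the lower barrier in electronic energy above the separated molecules at ωB97M-V/def2-TZVP//B3LYP-D3(BJ)/def2-SVP in the gas phase goes with the less negative charge on C6 at the transition state.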